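Where on the path from this diazo compound to its ring does the transition state lie?

Good question, and we can take it slowly, starting at the reactant end of the path, where every bond is as drawn on the left of `C[C:4](/[CH:7]=[CH:8]/c1ccc(Cl)cc1)=[N+:6]=[N-:3]>>C[C:4]1=[CH:7][C@H:8](c2ccc(Cl)cc2)[N:3]=[N:6]1`. Keep the labels in view as we go along the path.

Read the left side atom by atom. C4 carries a methyl group, and it is joined to C7 on one side and to N6 on the other. N6 holds the formal positive charge, and N3, at the end of the chain, holds the formal negative charge. C7 is doubly bonded to C8, and C8 carries a hydrogen and the chlorophenyl ring. The two arms from C4 end in N3 and in C8.

Now read the right side. The molecule there has a new five-membered ring beside the chlorophenyl ring. Its atoms are C4, C7, C8, N3 and N6. C8 now carries its hydrogen, the chlorophenyl ring and N3, and the formal charges are gone. The methyl group on C4 and the chlorophenyl ring on C8 stay attached throughout, as both sides of the drawing show.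

Comparing the two sides, one new bond forms, C8-N3. C7-C4 rises to a double bond, and C8-C7 and C4-N6 each drop to a single bond. As drawn, from left to right, this step is a 1,5-electrocyclisation of a vinyldiazo compound to a 3H-pyrazole.

Two conventions come in here. Here the level is B3LYP-D3(BJ)/def2-SVP in the gas phase, energies are told in electronic energy and a barrier is measured from the minimum at the reactant end of the path, save where something else is named. For the bonds, by bond order is meant the Wiberg bond order in the IAO basis.

The two atoms to keep an eye on are N3 and C8. At 26% of the stretch of the path in which the bonds change, the electronic energy at B3LYP-D3(BJ)/def2-SVP in the gas phase is 21.3 kcal/mol above the minimum at the reactant end of the path, with C8-N3 at 2.39 Å (bond order 0.27).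

Now to your question: where does the transition state lie? The transition state lies at 36% of the stretch of the path in which the bonds change. And how far has the bond change come there? Judged by how far the bond change has come at the transition state, 34% (under 40% early, over 60% late), the transition state is early; the per cent of the stretch says where it lies on the way, which is another measure. How high is the barrier at that point? The climb comes out as a barrier of 22.1 kcal/mol in electronic energy above the minimum at the reactant end of the path at B3LYP-D3(BJ)/def2-SVP in the gas phase, and right beside it stands a barrier of 22.5 kcal/mol in electronic energy above the minimum at the reactant end of the path at ωB97M-V/def2-TZVP//B3LYP-D3(BJ)/def2-SVP in the gas phase. Along the path the bonds change in one stage.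

Now look again at C8-N3, the bond that closes the ring. At 98% of the stretch of the path in which the bonds change, the electronic energy at B3LYP-D3(BJ)/def2-SVP in the gas phase is 5.9 kcal/mol above the minimum at the reactant end of the path, with C8-N3 at 1.58 Å (bond order 0.92). The point at 98% of that stretch is not the path's end: its energy stands 8.5 kcal/mol above the minimum at the product end of the path. The calculation finds a reaction energy of -2.6 kcal/mol in electronic energy between the minima at the two ends of the path at B3LYP-D3(BJ)/def2-SVP in the gas phase. B3LYP-D3(BJ)/def2-SVP puts this step's reaction energy too high: on the same geometries ωB97M-V/def2-TZVP gives -13.1 kcal/mol.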